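Study note, drawing only for now. Groups at the reacting atoms in `CC1(C)[C:1](=O)[CH:3]1[CH:6]1C=[C:8]1C>>CC1(C)[C:1](=O)[C:8](C)=C[CH:6]=[CH:3]1`: C1 is a ketone carbon with a ring carbon bearing two methyl groups next to it, C3 carries one hydrogen and is bonded to that same dimethyl carbon, C6 carries one hydrogen, and C8 carries a methyl group. The bonds that change in this step: a carbon-carbon bond forms, two carbon-carbon bonds break and a carbon-carbon single bond becomes a double bond; the members of its class, steps that start from one molecule, drawn from two public data sets and recomputed here, share this pattern. Of a structure only the changing bonds, and which of them have an atom in common, decide on membership; 10 non-hydrogen atoms is the largest member's size.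

The reactant is a cyclopropanone with a cyclopropene as its substituent. The three-membered ketone ring is made of C1, C3 and the dimethyl carbon. The other three-membered ring is made of C6, C8 and a methine carbon, with a double bond between that methine carbon and C8. C3-C6 is the one link between the two rings, a single bond as drawn.

Now the changes. C1-C8 forms, joining the ketone carbon to the methyl-bearing alkene carbon. C3-C1 breaks, which opens the cyclopropanone at the ketone carbon. C6-C8 breaks, which opens the cyclopropene. C3-C6 rises to a double bond. At the saddle point C1, C3, C6 and C8 form a ring of four atoms.

The product is a cyclohexadienone, with one six-membered ring. In it C8 bears the ketone carbon, its methyl group and the double bond to the methine carbon, while C3 and C6 each bear one hydrogen at the new double bond.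

Both barriers count from the minimum at the reactant end of the path, at B3LYP-D3(BJ)/def2-SVP, with geometries and harmonic frequencies of that level, as an ideal gas at 298.15 K and 1 atm; in this class one molecule passes through the saddle point. To the electronic barrier are added the changes in zero-point energy and thermal enthalpy and the entropy term, which is minus the temperature times the change in entropy. -0.1 kcal/mol: that is the correction of this step, whose barrier is 40.3 kcal/mol in electronic energy and 40.2 kcal/mol in free energy. Counted over 406 of the class's steps, the correction has a median of -2.1 kcal/mol; the middle four fifths reach from -3.5 kcal/mol to -1.0 kcal/mol; the step told here lies over that range. With 2.1 kcal/mol taken off, the electronic barrier met the barrier in free energy within 1.4 kcal/mol in at least four of five counted steps; the same serves for a further step of the class. Applied here the rule yields 38.2 kcal/mol, the calculation 40.2 kcal/mol; that leaves 2.0 kcal/mol, which is outside the margin.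

How often such an estimate holds was counted on some computed cases of the class; for further cases it may hold less often.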